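Let us start with what stands on the board. The first molecule, `Cl[C:5](=[CH2:3])[CH:8]=[O:9]`, carries a chlorine on C5, a terminal methylene at C3 and the aldehyde group made of C8 and O9. The second, `C1CO[CH:2]=[CH:1]C1`, is a six-membered ring whose oxygen sits directly on C2, while C1 is joined to a ring methylene. In the product `Cl[C:5]1=[CH:8][O:9][C@H:1]2CCCO[C@H:2]2[CH2:3]1` we find two new bonds, C3-C2 and O9-C1. C3-C5 drops to a single bond, C8-O9 drops to a single bond, C2-C1 drops to a single bond, and C5-C8 rises to a double bond. The reacting atoms form a ring of six atoms at the transition state, and its shape is exo.

What would one say before any number? The forecaster reasoned that chlorine and carbonyl leave the first molecule poor in electrons, and that the ring oxygen makes the second one rich in them. A well matched pair should meet a moderate barrier. The forecaster argued that the ring oxygen pushes density onto C1, so that C1 should rather bond to the carbon end. With the pairing the other way round, it reasoned that polar help at the transition state would be weaker and the barrier somewhat raised. For the energy of reaction, the forecaster thought that trading three pi bonds for two sigma bonds and a new double bond would release energy. It expected this release to be tempered, since C2 would lack a second oxygen neighbour.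

Now we need a convention: energies are given in electronic energy at ωB97M-V/def2-TZVP//B3LYP-D3(BJ)/def2-SVP in the gas phase, unless something else is named, and a barrier is counted from the separated molecules. For the climb to this saddle point we write down a 27.5 kcal/mol barrier in electronic energy above the separated molecules at ωB97M-V/def2-TZVP//B3LYP-D3(BJ)/def2-SVP in the gas phase. On the height: the blind forecast of 23.0 kcal/mol for the barrier in electronic energy above the separated molecules at ωB97M-V/def2-TZVP//B3LYP-D3(BJ)/def2-SVP in the gas phase came out 4.5 kcal/mol too low. Across to the product side we note a -31.9 kcal/mol reaction energy in electronic energy between the separate, relaxed molecules of the two sides at ωB97M-V/def2-TZVP//B3LYP-D3(BJ)/def2-SVP in the gas phase. The blind forecast of -20.0 kcal/mol for the reaction energy in electronic energy between the separate, relaxed molecules of the two sides at ωB97M-V/def2-TZVP//B3LYP-D3(BJ)/def2-SVP in the gas phase came out 11.9 kcal/mol too high.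

The same saddle point carries other numbers as well: on the geometries optimised at B3LYP-D3(BJ)/def2-SVP, the saddle point's and those of the minima on both sides, the barrier in electronic energy above the separated molecules in the gas phase comes to 20.3 kcal/mol at B3LYP-D3(BJ)/def2-SVP, 23.7 kcal/mol at B3LYP-D3(BJ)/def2-TZVP, 27.2 kcal/mol at M06-2X/def2-TZVP, 24.6 kcal/mol at ωB97X-D/def2-SVP and 27.5 kcal/mol at ωB97M-V/def2-TZVP. Against the level of the geometry itself, in electronic energy in the gas phase, the change from B3LYP-D3(BJ)/def2-SVP to B3LYP-D3(BJ)/def2-TZVP//B3LYP-D3(BJ)/def2-SVP raises the barrier, counted from the separated molecules, by 3.4 kcal/mol. With another functional, in electronic energy in the gas phase, the change from B3LYP-D3(BJ)/def2-SVP to M06-2X/def2-TZVP//B3LYP-D3(BJ)/def2-SVP raises the barrier, counted from the separated molecules, by 6.9 kcal/mol. Keeping the basis of the geometry, in electronic energy in the gas phase, the change from B3LYP-D3(BJ)/def2-SVP to ωB97X-D/def2-SVP//B3LYP-D3(BJ)/def2-SVP raises the barrier, counted from the separated molecules, by 4.3 kcal/mol. Then the surroundings: going from the gas phase to the SMD (solvation model based on density) continuum model of toluene at B3LYP-D3(BJ)/def2-SVP, in electronic energy, moves the barrier, counted from the separated molecules, by 0.1 kcal/mol, which counts as about the same. Finally, going from the gas phase to the SMD (solvation model based on density) continuum model of acetonitrile at B3LYP-D3(BJ)/def2-SVP, in electronic energy, moves the barrier, counted from the separated molecules, by 0.4 kcal/mol, which counts as about the same.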